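`CC(C)(C)[C:1]#[CH:7].C[S:3][OH:8]`

Start with the bonds C7-H8, C1-S3 and O8-H8 in `CC(C)(C)[C:1]#[CH:7].C[S:3][OH:8]>>CC(C)(C)[C:1](=[CH2:7])[S@:3](C)=[O:8]`: which have to be made, and which broken? As drawn, from left to right, this step is a syn addition of a sulfenic acid to an alkyne over five centres, giving the vinyl sulfoxide. You make C7-H8 and C1-S3, and you break O8-H8. Now, what are the two molecules? The alkyne `[CH:7]#[C:1]C(C)(C)C` is terminal: C1 carries a tert-butyl group, and C7 carries one hydrogen. The sulfenic acid `C[S:3][OH:8]` has a methyl group on S3, and S3 is joined to O8, which carries H8. Where does H8 end up? On C7, the terminal carbon, while S3 goes to C1. What is new in the product `[CH2:7]=[C:1]([S@:3](C)=[O:8])C(C)(C)C`? C7-C1, triple in the alkyne, is drawn double, and C7 is now a methylene end. C1 bears the tert-butyl group and S3. S3, a stereocentre as drawn, has a double bond to O8.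

Gas phase, electronic energies, barriers from the separated molecules; the geometries come from B3LYP-D3(BJ)/def2-SVP. The barrier of this step: 14.6 kcal/mol at B3LYP/def2-SVP; 6.8 kcal/mol at B3LYP-D3(BJ)/def2-SVP; the move, -7.8 kcal/mol. Computed alike, 338 steps of its class show a median move of -6.4 kcal/mol; eight of ten moves range from -9.1 kcal/mol to -5.1 kcal/mol: this step lies inside that span. What carries over to a next step computed alike is the barrier at B3LYP/def2-SVP plus the class's median, with an allowance of 2.7 kcal/mol, as an estimate of the barrier at B3LYP-D3(BJ)/def2-SVP: eight of ten or more of the steps counted came within the allowance. Taken as it is, this step's barrier at B3LYP/def2-SVP misses the one at B3LYP-D3(BJ)/def2-SVP by 7.8 kcal/mol; the sum with the median, 8.2 kcal/mol, is 1.4 kcal/mol off, within the allowance. This step is one of the 338 steps counted.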